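Notes to self on `C/[N:3]=[C:6](N)\[CH:2]=[C:9](/C)O>>C[N:3]1[C:6]2(N)[CH:2]1[C:9]2(C)O`. Start with what is drawn. In the reactant `C/[N:3]=[C:6](N)\[CH:2]=[C:9](/C)O` the chain runs N3, C6, C2, C9. N3 carries a methyl group and is doubly bonded to C6. C6 carries an amino group and is singly bonded to C2. C2 has one hydrogen and is doubly bonded to C9, which bears a methyl group and a hydroxyl group. In the product `C[N:3]1[C:6]2(N)[CH:2]1[C:9]2(C)O` the link between C6 and C2 is shared by two three-membered rings, one holding N3 and one holding C9.

Bond bookkeeping. C6-C9 forms. C2-N3 forms. C9-C2 drops to a single bond. C6-N3 drops to a single bond. Each end atom of the chain bonds across to the inner carbon that it was not attached to.

What one would expect from the structures alone. The forecaster reasoned that the reactant gives up both double bonds and all of its conjugation in exchange for a tight bicyclic cage. It reasoned that such a costly reaction should have its transition state on the product side. The forecaster mistook C9 for the nucleophilic end of the enol, which is in fact C2, and pictured C6 as the electrophilic imine carbon, so it expected the C6-C9 contact to be made ahead of the other. The nitrogen lone pair was then expected to swing onto C2 and close the second ring. The forecaster thought that a path of this kind would pass a single saddle and then finish the second bond in a separate stage. Its estimate of the barrier should be read as resting on the lost conjugation and the cage that gets built.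

Now along the path. Conventions, so I can reread this later: barriers are counted from the minimum at the reactant end of the path; unless something else is named they are given in electronic energy, in the gas phase, at B3LYP-D3(BJ)/def2-SVP; and charges are IAO charges and bond orders are Wiberg bond orders in the IAO basis.

Midway through is the place to check how the two new contacts stand: at 50% of the stretch of the path in which the bonds change the electronic energy at B3LYP-D3(BJ)/def2-SVP in the gas phase is 87.1 kcal/mol above the minimum at the reactant end of the path, with C6-C9 at 1.69 Å (bond order 0.68), C2-N3 at 2.70 Å (0.10). Next thing to look for is the top of the profile. On its location, the transition state comes at 73% of the stretch of the path in which the bonds change, and C6-C9 is further along than C2-N3 at the transition state. The position along the bond changes: the blind forecast that the transition state would be late holds: judged by how far the bond changes have come, the transition state is late.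

How high is the top? The path's own level yields a barrier in electronic energy above the minimum at the reactant end of the path at B3LYP-D3(BJ)/def2-SVP in the gas phase that comes to 92.6 kcal/mol. The single point on the same geometry has a barrier in electronic energy above the minimum at the reactant end of the path at ωB97M-V/def2-TZVP//B3LYP-D3(BJ)/def2-SVP in the gas phase that comes to 89.8 kcal/mol. As for the height, the blind forecast of 62.0 kcal/mol for the barrier in electronic energy above the minimum at the reactant end of the path at B3LYP-D3(BJ)/def2-SVP in the gas phase lies 30.6 kcal/mol under the calculated value.

For the timing of the two closures, C6-C9 is half changed at 36% of the stretch of the path in which the bonds change, and C2-N3 is half changed at 84% of that stretch. The blind forecast that C6-C9 would change before C2-N3 along the path holds: along the path C6-C9 changes before C2-N3.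

Past the top, the contact to watch is the one between the nitrogen and C2. Close to the product end, at 99% of the stretch of the path in which the bonds change the electronic energy at B3LYP-D3(BJ)/def2-SVP in the gas phase is 75.5 kcal/mol above the minimum at the reactant end of the path, with C6-C9 at 1.47 Å (bond order 0.98), C2-N3 at 1.67 Å (0.81).

Last question: how many stages does the path have? The blind forecast that the path would run in two stages does not hold: the path runs in one stage.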